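Both reactions start from the same four-membered ring: one oxygen, three carbons, a carbon-carbon double bond inside the ring, and two methyl groups on the saturated ring carbon. Both also end in the same way, with that ring opened to a chain. Here is the first of the pair, with its atoms labelled: `CCC(=O)[C:6]1=[CH:9][O:4][C:2]1(C)C>>CCC(=O)[C:6]([CH:9]=[O:4])=[C:2](C)C`. O4-C2 breaks. C9-C6 drops to a single bond, O4-C9 rises to a double bond, and C6-C2 rises to a double bond.

What differs between the two? Only the group on C6. The propanoyl member is `CCC(=O)[C:6]1=[CH:9][O:4][C:2]1(C)C`, where the carbonyl carbon of the group is bonded directly to C6. The (methoxycarbonyl)methyl member is `COC(=O)C[C:6]1=[CH:9][O:4][C:2]1(C)C`, where a methylene stands between C6 and the ester group. C6 is bonded to C2, one end of the bond that breaks, so the variation sits next to that bond.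

What does this exchange of groups do to the barrier? Unless the sentence names something else, read every energy as electronic energy at ωB97M-V/def2-TZVP on geometries from B3LYP-D3(BJ)/def2-SVP in the gas phase and every barrier as measured from the reactant at its lowest located minimum. Passing along the pair, going from the propanoyl member to the (methoxycarbonyl)methyl member raises the barrier in electronic energy above the reactant at its lowest located minimum at ωB97M-V/def2-TZVP//B3LYP-D3(BJ)/def2-SVP in the gas phase by 5.3 kcal/mol, from 23.5 kcal/mol to 28.8 kcal/mol. Beside that stands a second comparison of the same two members: the barrier in electronic energy above the reactant at its lowest located minimum at B3LYP-D3(BJ)/def2-SVP in the gas phase for the propanoyl member, 19.7 kcal/mol, is lower than that for the (methoxycarbonyl)methyl member, 24.8 kcal/mol.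

How far has the breaking bond come when each member reaches its saddle point? The bond orders are of Wiberg's kind, in the IAO basis and the charges are IAO charges, at B3LYP-D3(BJ)/def2-SVP. O4-C2 is the bond to ask about, and in the calculation the share of its change in bond order that O4-C2 has made at the transition state of the (methoxycarbonyl)methyl member, 57%, is smaller than that at the transition state of the propanoyl member, 63%. As for the position of each saddle point on its path, the transition state of the propanoyl member is late, and the transition state of the (methoxycarbonyl)methyl member is central.

Where does each path end? At the product, the reaction energy in electronic energy between the reactant and the product, each at its lowest located minimum at ωB97M-V/def2-TZVP//B3LYP-D3(BJ)/def2-SVP in the gas phase for the (methoxycarbonyl)methyl member, -21.1 kcal/mol, is lower than that for the propanoyl member, -12.9 kcal/mol.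

What charge sits at the two ends of the breaking bond? The oxygen end, O4, carries a charge of -0.45 e on O4 at the transition state of the propanoyl member, and the other member shows a charge of -0.47 e on O4 at the transition state of the (methoxycarbonyl)methyl member. At the carbon end, the charge on C2 at the transition state of the (methoxycarbonyl)methyl member, 0.27 e, is more negative than that at the transition state of the propanoyl member, 0.31 e.

Does the charge on C2 go along with the barrier here?

In this pair the lower barrier in electronic energy above the reactant at its lowest located minimum at ωB97M-V/def2-TZVP//B3LYP-D3(BJ)/def2-SVP in the gas phase goes with the more positive charge on C2 at the transition state.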